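What could the forecaster see? Two molecules, the product drawn from them, and the list of bonds that change. What it could not see was any number: no energy, no length, no charge, no bond order. A drawing tells which atoms end up joined. How high the barrier stands and what the saddle point looks like are questions that a drawing leaves open.

The step drawn here, read from left to right, is a [2+2] cycloaddition of two ketenes to a 4-alkylidene beta-lactone (the diketene type).

Partner A is `CC(C)C=[C:4]=[O:6]`, which bears C4 and O6, and partner B is `C[C:1](F)=[C:8]=O`, which bears C1 and C8. An isopropyl group sits on the carbon next to C4, and C1 carries a methyl group and a fluorine. The product is drawn with a four-membered ring and a double bond outside that ring. C1-C4 and C8-O6 are the two bonds that form. C1-C8 drops to a single bond and C4-O6 drops to a single bond.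

What can be reasoned from this alone? The forecaster reasoned that the central carbon C4 would be the electrophilic site of partner A and that C1 would be the nucleophilic end of partner B. It reasoned that C1 should attack C4 in the opening move. It expected O6 to swing onto C8 as the closing move. The forecaster pictured C1-C4 as clearly bonding at the transition state and C8-O6 as only starting to close. The forecaster concluded that the transition state would be central. It reasoned that a structure with one bond largely made and the other hardly started would sit near neither end of the path. The forecaster argued that the isopropyl group beside C4 would stand in the way of the new bond. It reasoned that a quaternary C1 would cost energy. It also judged that the small ring of the product would be costly to make. The forecaster inferred a figure for the free-energy barrier from those costs.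

Each of those claims can be tested, and geometry is the plainest place to start. What separates the two carbons at the saddle point? The optimised structure has C1-C4 measuring 2.03 Å at the transition state. The forecast of 2.05 Å for C1-C4 was 0.02 Å too long, which counts as a hit.

What of the other pair of atoms? For the forming carbon-oxygen bond, the same structure shows C8-O6 measuring 2.22 Å. The forecast of 2.60 Å for C8-O6 was 0.38 Å too long.

What are these lengths to be set against? The product end supplies the yardstick, with C1-C4 measuring 1.52 Å at the product end of the path and C8-O6 measuring 1.39 Å.

A length alone leaves open how much bond is there, so a second measure has to be brought in. By bond order is meant the Wiberg bond order in the IAO basis, by charge the IAO charge, at B3LYP-D3(BJ)/def2-SVP. The forming bonds stand at C1-C4 with a bond order of 0.37 at the transition state and C8-O6 with a bond order of 0.17. And the two bonds drawn double in the partners? The structure has C1-C8 with a bond order of 1.28 and C4-O6 with a bond order of 1.57.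

How far along is that, measured against the finished bonds? C1-C4 has covered 38% of the way to its product bond order, and C8-O6 has covered 17% of the way to its product bond order. On average the two forming bonds stand at 28% of their change in bond order. The blind forecast that the transition state would be central does not hold: the transition state is early.

Does the path hide a resting point between the two bond formations? As for the sequence, along the path C1-C4 changes before C8-O6, and along the path the bonds change in one stage.

Has charge moved between the molecules by this point, and in which direction? Partner B has given up 0.25 e of charge at the transition state, and partner A has taken up 0.25 e of charge at the transition state.

That leaves the energies, and they need their terms fixed. A word on those: energies are given in free energy (harmonic, 1 M) at ωB97M-V/def2-TZVP//B3LYP-D3(BJ)/def2-SVP in the gas phase, unless something else is named, and a barrier is counted from the complex of the two partners.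

What does it cost to bring the two molecules into this shape, and what pays part of the cost back? The 15.1 kcal/mol of electronic energy to distort partner A, the 12.9 kcal/mol of electronic energy to distort partner B and the electronic interaction energy of -13.5 kcal/mol between them add up to the barrier of 14.5 kcal/mol in electronic energy above the separated molecules at B3LYP-D3(BJ)/def2-SVP in the gas phase.

What waits at the far end of the path? Between its two minima the calculation gives a reaction energy of -32.3 kcal/mol in free energy (harmonic, 1 M) between the minima at the two ends of the path at ωB97M-V/def2-TZVP//B3LYP-D3(BJ)/def2-SVP in the gas phase.

One question remains, and it is the one the whole forecast was building toward: how high is the pass itself, counted in free energy from the complex? The calculation answers with a barrier of 24.2 kcal/mol in free energy (harmonic, 1 M) above the complex of the two partners at ωB97M-V/def2-TZVP//B3LYP-D3(BJ)/def2-SVP in the gas phase. The blind forecast of 30.0 kcal/mol for the barrier in free energy (harmonic, 1 M) above the complex of the two partners at ωB97M-V/def2-TZVP//B3LYP-D3(BJ)/def2-SVP in the gas phase was 5.8 kcal/mol too high.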